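Start with what you can read off the drawing of the reactant, `Fc1ccccc1/[C:6]([CH:7]=[CH2:5])=[CH:1]/[CH:11]=[CH:4]\[CH3:9]`. C6 carries a fluorinated phenyl ring and a vinyl group made of C7 and C5, with C5 as the methylene end. C6 is doubly bonded to C1, C1 is joined to C11, C11 is doubly bonded to C4, and C4 carries the methyl group C9. What stands on C9? Three hydrogens, and H9 is the one that moves.

Where can H9 go? You have two sites, and both paths share a good deal. On each of them H9-C9 breaks, C9-C4 rises to a double bond, C11-C1 rises to a double bond, C4-C11 drops to a single bond and C1-C6 drops to a single bond. On the one-five hydrogen shift to Z-alkene path, H9-C6 forms. That path gives `[CH2:9]=[CH:4]/[CH:11]=[CH:1]\[C@H:6](C=C)c1ccccc1F`. On the one-seven hydrogen shift to EZ-alkenes path, H9-C5 forms, C6-C7 rises to a double bond and C7-C5 drops to a single bond. That path gives `C=C/C=C\C(=C/C)c1ccccc1F`.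

What might you conclude from the drawings alone? The forecaster reasoned that the one-five shift would saturate C6 and cut the aryl group, the vinyl group and the remaining diene off from one another. The forecaster argued that the one-seven shift would build a linearly conjugated triene still attached to the aryl ring. The forecaster reasoned that the hydrogen would land on a terminal methylene there. The forecaster expected that the one-seven shift would have the clearly lower barrier and that the one-five shift would lie well above it.

What follows is electronic energy at ωB97M-V/def2-TZVP on geometries from B3LYP-D3(BJ)/def2-SVP in the gas phase wherever nothing else is named, with each barrier counted from the reactant at its lowest located minimum. On the order of the two barriers: the blind forecast that the one-seven hydrogen shift to EZ-alkenes path would have the lower barrier holds: the barrier in electronic energy above the reactant at its lowest located minimum at ωB97M-V/def2-TZVP//B3LYP-D3(BJ)/def2-SVP in the gas phase on the one-five hydrogen shift to Z-alkene path, 42.1 kcal/mol, is higher than that on the one-seven hydrogen shift to EZ-alkenes path, 28.0 kcal/mol. The blind forecast of 9.0 kcal/mol for the gap by which the one-seven hydrogen shift to EZ-alkenes path would lie below the other, both barriers taken in electronic energy above the reactant at its lowest located minimum at ωB97M-V/def2-TZVP//B3LYP-D3(BJ)/def2-SVP in the gas phase, came out 5.1 kcal/mol too small.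

Now follow each path to its transition state. Bond orders are Wiberg bond orders in the IAO basis, at B3LYP-D3(BJ)/def2-SVP. Which distances does the calculation find for the hydrogen moving to C6? The saddle point shows H9-C6 at 1.46 Å and H9-C9 at 1.44 Å at the transition state of the one-five hydrogen shift to Z-alkene path. H9-C6 has made 48% of its change in bond order, and H9-C9 has made 53% of its change in bond order.

Now take the hydrogen moving to C5. The optimised structure has H9-C5 at 1.37 Å and H9-C9 at 1.37 Å at the transition state of the one-seven hydrogen shift to EZ-alkenes path. H9-C5 has made 48% of its change in bond order, and H9-C9 has made 52% of its change in bond order. H9-C9 and H9-C5 are about equally far along at the transition state of the one-seven hydrogen shift to EZ-alkenes path. And the place of the saddle points along their paths? The transition state is central in both paths.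

Now set the two paths side by side. The one-seven hydrogen shift to EZ-alkenes path is favoured over the one-five hydrogen shift to Z-alkene path, of the paths computed: the barrier in electronic energy above the reactant at its lowest located minimum at ωB97M-V/def2-TZVP//B3LYP-D3(BJ)/def2-SVP in the gas phase of the one-seven hydrogen shift to EZ-alkenes path lies 14.1 kcal/mol below that of the one-five hydrogen shift to Z-alkene path. Repeat the comparison with the energies from the geometry calculation: the barrier in electronic energy above the reactant at its lowest located minimum at B3LYP-D3(BJ)/def2-SVP in the gas phase on the one-five hydrogen shift to Z-alkene path, 40.7 kcal/mol, is higher than that on the one-seven hydrogen shift to EZ-alkenes path, 22.0 kcal/mol. And the two products? The reaction energy in electronic energy between the separate, relaxed molecules of the two sides at ωB97M-V/def2-TZVP//B3LYP-D3(BJ)/def2-SVP in the gas phase on the one-five hydrogen shift to Z-alkene path, 5.7 kcal/mol, is higher than that on the one-seven hydrogen shift to EZ-alkenes path, 0.8 kcal/mol.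

Where do the two transition states differ? Look at the bond that breaks on both paths: the share of its change in bond order that H9-C9 has made at the transition state of the one-five hydrogen shift to Z-alkene path, 53%, and that at the transition state of the one-seven hydrogen shift to EZ-alkenes path, 52%, are about the same. The distance comes next: H9-C9 at the transition state of the one-five hydrogen shift to Z-alkene path, 1.44 Å, is longer than that bond at the transition state of the one-seven hydrogen shift to EZ-alkenes path, 1.37 Å. Does the H9-C9 distance at the transition state go along with the barrier here?

In this pair the lower barrier in electronic energy above the reactant at its lowest located minimum at ωB97M-V/def2-TZVP//B3LYP-D3(BJ)/def2-SVP in the gas phase goes with the shorter H9-C9 distance at the transition state.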